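Start with the two molecules as drawn, the nitrone `CC[N+:3](=[CH2:2])[O-:1]` and the alkene `C/[CH:7]=[CH:9]/C1OCCO1`. On the nitrone, C2 is a methylene end, and N3 next to it bears an ethyl group and O1. On the alkene, C7 bears a methyl group, while C9 bears a ring of five atoms with two oxygens in it, a cyclic acetal. The double bond between C7 and C9 is trans.

The step joins them: `CC[N+:3](=[CH2:2])[O-:1].C/[CH:7]=[CH:9]/C1OCCO1>>CC[N:3]1[CH2:2][C@@H:7](C)[C@H:9](C2OCCO2)[O:1]1`. As drawn, from left to right, this step is a 1,3-dipolar cycloaddition of a nitrone to an alkene. Two bonds form, C2-C7 and O1-C9, and a ring of five atoms closes. C7-C9 drops to a single bond, and so does C2-N3.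

How high should the climb be, and how far down should the step lead? The forecaster reasoned that neither partner was activated by a strong acceptor or donor. It expected a barrier typical of unactivated partners. It reasoned that an internal alkene with two substituents would raise the barrier above that of a terminal alkene. The forecaster reasoned that the step traded one carbon-carbon pi bond and the formal dipole for two new sigma bonds. It expected the closure to be clearly downhill in electronic energy, despite the weak nitrogen-oxygen single bond in the ring.

How high is the climb, then? The level is ωB97M-V/def2-TZVP//B3LYP-D3(BJ)/def2-SVP in the gas phase, the energies are given in electronic energy and a barrier is counted from the separated molecules, unless something else is named. The calculation arrives at a 12.5 kcal/mol barrier at ωB97M-V/def2-TZVP//B3LYP-D3(BJ)/def2-SVP in the gas phase, in electronic energy, above the separated molecules. The blind forecast of 17.0 kcal/mol for the barrier in electronic energy above the separated molecules at ωB97M-V/def2-TZVP//B3LYP-D3(BJ)/def2-SVP in the gas phase was 4.5 kcal/mol too high.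

From where is this climb counted? The separated molecules are one zero. The two partners also meet in a complex at the reactant end of the path, and that minimum serves as a starting point of its own. Counted from there, the saddle point carries an 18.5 kcal/mol barrier at ωB97M-V/def2-TZVP//B3LYP-D3(BJ)/def2-SVP in the gas phase, in electronic energy, above the complex of the two partners. The distance between the two zeros can also be stated at the level of the geometries. Counted from the complex of the two partners the barrier in electronic energy at B3LYP-D3(BJ)/def2-SVP in the gas phase is 9.1 kcal/mol higher than counted from the separated molecules. One caution: in a basis of this size each partner borrows the other's basis functions once the two are close, which lowers the complex and the transition state by a few kcal/mol against the separated molecules (basis-set superposition).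

What do other levels give on the same structures? The barrier in electronic energy above the separated molecules in the gas phase, always with the saddle point and the minima on both sides as optimised at B3LYP-D3(BJ)/def2-SVP, comes to 5.7 kcal/mol at B3LYP-D3(BJ)/def2-SVP, 13.8 kcal/mol at M06-2X/def2-TZVP, 12.3 kcal/mol at ωB97X-D/6-311+G(d,p), 8.3 kcal/mol at ωB97X-D/def2-SVP and 12.5 kcal/mol at ωB97M-V/def2-TZVP. Each of these can be set against the level of the geometries. Set against B3LYP-D3(BJ)/def2-SVP, ωB97X-D/def2-SVP//B3LYP-D3(BJ)/def2-SVP raises the barrier, counted from the separated molecules, by 2.6 kcal/mol; both barriers are in electronic energy in the gas phase. Then, set against B3LYP-D3(BJ)/def2-SVP, ωB97X-D/6-311+G(d,p)//B3LYP-D3(BJ)/def2-SVP raises the barrier, counted from the separated molecules, by 6.6 kcal/mol; both barriers are in electronic energy in the gas phase. Then, set against B3LYP-D3(BJ)/def2-SVP, M06-2X/def2-TZVP//B3LYP-D3(BJ)/def2-SVP raises the barrier, counted from the separated molecules, by 8.1 kcal/mol; both barriers are in electronic energy in the gas phase.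

The surroundings are the last thing to vary. Going from the gas phase to a conductor-like polarizable continuum model of toluene at B3LYP-D3(BJ)/def2-SVP, in electronic energy, raises the barrier, counted from the separated molecules, by 2.1 kcal/mol; going from the gas phase to the SMD (solvation model based on density) continuum model of toluene at B3LYP-D3(BJ)/def2-SVP, in electronic energy, raises the barrier, counted from the separated molecules, by 2.3 kcal/mol. Likewise, going from the gas phase to a conductor-like polarizable continuum model of acetonitrile at B3LYP-D3(BJ)/def2-SVP, in electronic energy, raises the barrier, counted from the separated molecules, by 3.9 kcal/mol; going from the gas phase to the SMD (solvation model based on density) continuum model of acetonitrile at B3LYP-D3(BJ)/def2-SVP, in electronic energy, raises the barrier, counted from the separated molecules, by 3.3 kcal/mol.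

Where does the step lead? The path shows a -30.1 kcal/mol reaction energy at ωB97M-V/def2-TZVP//B3LYP-D3(BJ)/def2-SVP in the gas phase, in electronic energy, between the minima at the two ends of the path. The calculation also has a -24.6 kcal/mol reaction energy at B3LYP-D3(BJ)/def2-SVP in the gas phase, in electronic energy, between the minima at the two ends of the path. The step ends with a -36.7 kcal/mol reaction energy at ωB97M-V/def2-TZVP//B3LYP-D3(BJ)/def2-SVP in the gas phase, in electronic energy, between the separate, relaxed molecules of the two sides. The blind forecast of -30.0 kcal/mol for the reaction energy in electronic energy between the separate, relaxed molecules of the two sides at ωB97M-V/def2-TZVP//B3LYP-D3(BJ)/def2-SVP in the gas phase was 6.7 kcal/mol too high.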